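`O=c1o[cH:9][c:8](C(F)(F)F)[cH:1][cH:3]1.[CH:7]#[CH:2]>>O=C1O[C@@H:9]2[C:8](C(F)(F)F)=[CH:1][C@H:3]1[CH:7]=[CH:2]2`

`O=c1o[cH:9][c:8](C(F)(F)F)[cH:1][cH:3]1.CS[C:2]#[CH:7]>>CS[C:2]1=[CH:7][C@H:3]2C(=O)O[C@@H:9]1[C:8](C(F)(F)F)=[CH:1]2`

Each of the two reactions drawn here, read from left to right, is a Diels-Alder reaction of a 2-pyrone with an alkyne.

The pyrone is the same in both reactions, and so are the two new bonds. It is a six-membered ring with one ring oxygen and, next to that oxygen, a carbonyl carbon. Going round from the oxygen, the ring runs C9, C8, C1, C3 and back to the carbonyl carbon. A trifluoromethyl group sits on C8, and C9, C1 and C3 each carry a hydrogen. The partner is an alkyne with the triple bond C7-C2. In the hydrogen member and the methylthio member alike, C3-C7 and C9-C2 form, and no bond breaks. C7-C2 ends up as a double bond. C3-C1 and C8-C9 each drop to a single bond, and C1-C8 rises to a double bond.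

The one change is on the alkyne. In the hydrogen member, C2 carries a hydrogen. In the methylthio member, a methylthio group takes that place, joined to C2 through sulfur. C2 is an atom of the new C9-C2 bond, so the group sits directly on a reacting atom. C7 carries a hydrogen in both.

Each product is a bridged lactone. C3 and C9 are the bridgeheads, and three bridges join them: one of the carbonyl carbon and the ring oxygen, one of C1 and C8, and one of C7 and C2.

The kind of energy and the medium stay the same throughout: electronic energy, in the gas phase; gaps of 1.0 kcal/mol or less are left uncalled; either member's barrier starts from the separated molecules; both levels use one set of geometries, optimised at B3LYP-D3(BJ)/def2-SVP. For the hydrogen member the barrier at M06-2X/def2-TZVP is 22.5 kcal/mol, for the methylthio member it is 20.9 kcal/mol; between the two lies a gap of 1.6 kcal/mol, the methylthio member being the lower. The hydrogen member's barrier stands at 22.6 kcal/mol and the methylthio member's at 20.3 kcal/mol at ωB97M-V/def2-TZVP; the methylthio member's is the lower by 2.3 kcal/mol. The change from M06-2X/def2-TZVP to ωB97M-V/def2-TZVP moves the hydrogen member's barrier by +0.1 kcal/mol and the methylthio member's by -0.6 kcal/mol: the gap (the methylthio member's barrier less the hydrogen member's) goes from -1.6 kcal/mol to -2.3 kcal/mol and so moves by 0.7 kcal/mol. Across 550 counted pairs of 320 reactions in this class, a single barrier moves by a median of 0.5 kcal/mol, the gap of a pair by a median of 0.3 kcal/mol, signs left aside; eight of ten gaps stay within 0.6 kcal/mol; of the 333 pairs with a called gap at M06-2X/def2-TZVP the order is the same at ωB97M-V/def2-TZVP for 284, the other way round for none and too close to call for 49; this pair is among those counted. Where a further pair of the class comes in, the gap at ωB97M-V/def2-TZVP is usually found within 0.6 kcal/mol of the gap at M06-2X/def2-TZVP; a barrier by itself moves by 0.5 kcal/mol in the median, more than a gap (0.3 kcal/mol) but less than twice as far; these numbers leave aside how near either level comes to the truth. Here the gap moves by 0.7 kcal/mol, which is beyond the allowance of 0.6 kcal/mol; the order of the two holds, with the methylthio member the lower at M06-2X/def2-TZVP as at ωB97M-V/def2-TZVP.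

How often such an estimate holds was counted on some computed cases of the class; for further cases it may hold less often.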